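`C[C:4]1=[C:5](c2ccccc2F)[N:7](C)[C:1](=[O:8])[C:3]1=O`

What becomes of the bonds N7-C1 and C1-C3, and of the four other bonds between labelled atoms, in `C[C:4]1=[C:5](c2ccccc2F)[N:7](C)[C:1](=[O:8])[C:3]1=O>>C[C:4](/[C:5](c1ccccc1F)=[N:7]/C)=[C:3]=O.[C-:1]#[O+:8]`?

The step drawn here, read from left to right, is a loss of carbon monoxide from a pyrrole-2,3-dione to an imidoylketene.

What does the reactant hold at these atoms? It is a ring of five atoms, with N7, C1, C3, C4 and C5 in that order around it. C1 carries O8 as a carbonyl oxygen, and C3 carries another carbonyl oxygen that has no label, so the two carbonyl carbons stand side by side, joined by C1-C3. C4 and C5 share the one carbon-carbon double bond of the ring. Beyond the ring, N7 and C4 each carry a methyl group, and C5 carries a phenyl ring with a fluorine on the carbon next to the point of attachment.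

Which bonds are lost? N7-C1 breaks and C1-C3 breaks. These are the two ring bonds at C1, so the ring opens and C1 leaves with O8 as carbon monoxide. No new bond joins two atoms that were apart in the reactant.

What happens to the bonds that stay? N7-C5 rises to a double bond, C4-C5 drops to a single bond, and C3-C4 rises to a double bond. C1-O8, a double bond in the ring, is a triple bond in the small product, drawn with a negative formal charge on C1 and a positive one on O8.

What is new in the open-chain product? It has an imine at N7 and C5 and a ketene at C4 and C3, and a single bond links the two units.

Geometries from B3LYP-D3(BJ)/def2-SVP; on them electronic energies in the gas phase, barriers from the reactant at its lowest located minimum.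

At B3LYP-D3(BJ)/def2-SVP this step's barrier is 50.3 kcal/mol, at B3LYP-D3(BJ)/def2-TZVP 45.1 kcal/mol: a move by -5.2 kcal/mol.

Of its class 84 steps are computed alike: for them that move has a median of -4.9 kcal/mol, and eight of ten lie between -5.8 kcal/mol and -4.6 kcal/mol: this step lies inside that span.

For a next step of this class computed alike: add the class's median to the barrier at B3LYP-D3(BJ)/def2-SVP and allow for 0.9 kcal/mol: so near the sum came to the barrier at B3LYP-D3(BJ)/def2-TZVP in eight of ten or more of these steps.

For this step the sum is 45.4 kcal/mol and the barrier at B3LYP-D3(BJ)/def2-TZVP 45.1 kcal/mol: 0.3 kcal/mol apart, within the allowance.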